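`C[C:4]1=[CH:2][CH:9]=[C:7](c2ncco2)[CH2:5][S:10](=O)(=O)[CH2:1]1`

Two bonds have to be broken, C5-S10 and C1-S10, and no new pair of atoms is joined: `C[C:4]1=[CH:2][CH:9]=[C:7](c2ncco2)[CH2:5][S:10](=O)(=O)[CH2:1]1>>C[C:4](/[CH:2]=[CH:9]\[C:7](c1ncco1)=[CH2:5])=[CH2:1].O=[S:10]=O`. The step drawn here, read from left to right, is a cheletropic loss of sulfur dioxide from a 2,7-dihydrothiepine 1,1-dioxide to a hexa-1,3,5-triene whose middle double bond is cis along the chain. The reactant `C[C:4]1=[CH:2][CH:9]=[C:7](c2ncco2)[CH2:5][S:10](=O)(=O)[CH2:1]1` is a seven-membered ring of six carbons and one sulfur. Read round the ring, the atoms run C4, C2, C9, C7, C5, S10, C1, and C1 is bonded back to C4. The sulfur S10 carries two oxo oxygens and stands between the methylene carbons C5 and C1, so each of the two bonds to be broken joins a methylene carbon to the sulfone sulfur. The ring holds two carbon-carbon double bonds, one between C4 and C2 and one between C9 and C7, and the single bond C9-C2 links them. C2 and C9 each carry one hydrogen. C4 bears a methyl group. C7 bears an oxazole ring, attached through the ring carbon that lies between its nitrogen and its oxygen. The two bonds to be broken differ as drawn in their neighbours: the carbon of C5-S10 is attached to C7, the carbon with the oxazole ring, and the carbon of C1-S10 is attached to C4, the carbon with the methyl group.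

The sulfur keeps its two oxygens and departs as `O=[S:10]=O`. The six carbons that stay behind form the open chain `[CH2:1]=[C:4](C)/[CH:2]=[CH:9]\[C:7](=[CH2:5])c1ncco1`, with the atoms in the row C1, C4, C2, C9, C7, C5. Along this row the drawn bonds change in turn. C4-C1 rises to a double bond. C2-C4 drops to a single bond. C9-C2 rises to a double bond. C7-C9 drops to a single bond. C5-C7 rises to a double bond. C1 and C5 are now the two methylene ends of the chain, and each has sulfur no longer attached. The methyl group remains on C4 and the oxazole ring remains on C7, each now on the inner carbon of a terminal double bond. What remains to be asked is where between these two ends of the path the saddle point lies. A bond's progress is the share made of its change in Wiberg bond order from end to end of the path; the energies, electronic, in the gas phase, at B3LYP-D3(BJ)/def2-SVP, count from the minimum at the reactant end of the path. The step has a barrier of 22.3 kcal/mol and a reaction energy of +14.1 kcal/mol. The saddle point has C5-S10 at 2.54 Å (bond order 0.19) and C1-S10 at 2.18 Å (bond order 0.39). On the mean the two breaking bonds have come 62% of their way at the saddle point; the 106 steps of its class computed alike show a median of 64%, eight of ten between 59% and 67%: this step lies inside that span. Up to a reaction energy of +12.3 kcal/mol, their median, these steps make up the less uphill half, with saddle points at a median of 63%; the other half at 65%: 2 points apart, the less uphill half the less far along, but step by step the tie is weak (a correlation of +0.47 between reaction energy and progress; under +0.50): in this class the two halves do not part clearly; this step is of the more uphill half. Three classes, computed alike and ordered by their median reaction energies, each with that median and, behind it, the median of how far the bonds have come at its saddle points: 259 steps of the kind a loss of carbon dioxide from a dioxazolone to an isocyanate (the Lossen type): -46.1 kcal/mol, 45%; 198 steps of the kind a transfer of two hydrogens from formic acid to a carbonyl group, drawn as one step: -17.6 kcal/mol, 42%; this step's own class, 106 steps: +12.3 kcal/mol, 64%. Within 5 points of the median of this step's class: there lie eight of ten or more of its steps, and so much a next step of the class has to allow for. A basis as small as def2-SVP describes oxidised sulfur poorly. With the geometries unchanged, a better level, ωB97M-V/def2-TZVP, gives this step a barrier of 38.5 kcal/mol and a reaction energy of +23.5 kcal/mol. At ωB97M-V/def2-TZVP the median reaction energy for this step's class would be about +22 kcal/mol in place of +12.3 kcal/mol.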